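`Fc1ccc([C:8]#[N+:6][CH2-:4])cc1.Fc1ccc([C:5]#[CH:3])cc1`

Notes to self, structures before anything else. A para-fluorophenyl group sits on C8 of one partner and on C5 of the other, and the whole step as drawn is `Fc1ccc([C:8]#[N+:6][CH2-:4])cc1.Fc1ccc([C:5]#[CH:3])cc1>>Fc1ccc([C:8]2=[N:6][CH2:4][C:5](c3ccc(F)cc3)=[CH:3]2)cc1`. The step drawn here, read from left to right, is a 1,3-dipolar cycloaddition of a nitrile ylide to an alkyne.

The ylide is `[CH2-:4][N+:6]#[C:8]c1ccc(F)cc1`. C8 carries its aryl group and is triple-bonded to N6, which has the formal plus charge. C4 at the other end is a methylene carbon with two hydrogens and the formal minus charge. The alkyne is `[CH:3]#[C:5]c1ccc(F)cc1`: C5 bears the second aryl group, and C3 is the open end, with one hydrogen.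

Two bonds form in this step, and the pairing is worth writing down. C8, the aryl-bearing end of the ylide, meets C3, the hydrogen-bearing end of the alkyne, in the new bond C8-C3. C4, the methylene end, meets C5 in the new bond C4-C5. C3-C5 drops from a triple to a double bond.

The product is `Fc1ccc([C:5]2=[CH:3][C:8](c3ccc(F)cc3)=[N:6][CH2:4]2)cc1`, neutral, with a new five-membered ring of four carbons and one nitrogen. In it C8 bears its aryl group, a double bond to N6 and a single bond to C3, while C5 bears its aryl group, a double bond to C3 and a single bond to C4.

Electronic energies in the gas phase, barriers from the separated molecules; both levels on geometries from B3LYP-D3(BJ)/def2-SVP. +1.7 kcal/mol: by so much this step's barrier moves from B3LYP-D3(BJ)/def2-SVP, 5.2 kcal/mol, to B3LYP-D3(BJ)/def2-TZVP, 6.9 kcal/mol. The moves of 415 steps computed alike in its class have the median +1.6 kcal/mol; eight of ten of those steps lie between +1.3 kcal/mol and +2.2 kcal/mol: this step lies inside that span. For a next step computed alike expect the barrier at B3LYP-D3(BJ)/def2-TZVP within 0.6 kcal/mol of its barrier at B3LYP-D3(BJ)/def2-SVP plus the class's median: it held in eight of ten or more of these steps. Taken as it is, this step's barrier at B3LYP-D3(BJ)/def2-SVP misses the one at B3LYP-D3(BJ)/def2-TZVP by 1.7 kcal/mol; the median puts the sum at 6.8 kcal/mol, a distance of 0.1 kcal/mol: within the allowance. This step belongs to the 415 steps counted.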